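The question: how high is the barrier of `N#CC[N:8]=[N+:5]=[N-:2].CC(=O)N(C)C[C:7]#[CH:4]>>CC(=O)N(C)C[c:7]1[n:8](CC#N)[n:5][n:2][cH:4]1` at three levels of theory, with the structures taken from one of them?

Start with the groups on the reacting atoms. In the azide, N8 carries a methylene that bears the cyano group, and a chain runs from N8 through N5 to the terminal N2. As drawn, N5 has a positive formal charge and N2 a negative one. In the other molecule, a triple bond joins C4, which carries a hydrogen, to C7, which carries a methylene. That methylene stands on an amide nitrogen, which also bears a methyl group and an acetyl group.

Two bonds form. N8-C7 joins the nitrogen with the cyano-bearing methylene to the carbon with the amide-bearing methylene, and N2-C4 joins the terminal nitrogen to the hydrogen-bearing carbon. The product contains a ring of five atoms: N8, N5, N2, C4 and C7. The step drawn here, read from left to right, is a 1,3-dipolar cycloaddition of an azide to an alkyne.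

The saddle point and the minima on both sides were optimised at B3LYP-D3(BJ)/def2-SVP in the gas phase, and the other two levels are single points on those structures. What does going to B3LYP/6-31G(d) do to the barrier? What does going to ωB97X-D/def2-SVP do to it? How high does the barrier then stand at each level?

Unless the sentence names something else, read every energy as electronic energy at B3LYP-D3(BJ)/def2-SVP in the gas phase and every barrier as measured from the separated molecules. For the first of the two single points, going from B3LYP-D3(BJ)/def2-SVP to B3LYP/6-31G(d)//B3LYP-D3(BJ)/def2-SVP, in electronic energy in the gas phase, raises the barrier, counted from the separated molecules, by 8.6 kcal/mol. For the second, going from B3LYP-D3(BJ)/def2-SVP to ωB97X-D/def2-SVP//B3LYP-D3(BJ)/def2-SVP, in electronic energy in the gas phase, raises the barrier, counted from the separated molecules, by 4.3 kcal/mol. Turning to the barriers themselves, keeping the structures of the saddle point and of the minima on both sides as B3LYP-D3(BJ)/def2-SVP gave them, the barrier in electronic energy above the separated molecules in the gas phase is 4.3 kcal/mol at B3LYP-D3(BJ)/def2-SVP, 12.9 kcal/mol at B3LYP/6-31G(d) and 8.6 kcal/mol at ωB97X-D/def2-SVP.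

One further question concerns the two ends of the step: what energy separates the starting molecules from the ring product? The optimised structures give a -83.1 kcal/mol reaction energy in electronic energy between the separate, relaxed molecules of the two sides at B3LYP-D3(BJ)/def2-SVP in the gas phase. The first single point gives a -74.3 kcal/mol reaction energy in electronic energy between the separate, relaxed molecules of the two sides at B3LYP/6-31G(d)//B3LYP-D3(BJ)/def2-SVP in the gas phase. The second gives a -89.7 kcal/mol reaction energy in electronic energy between the separate, relaxed molecules of the two sides at ωB97X-D/def2-SVP//B3LYP-D3(BJ)/def2-SVP in the gas phase. Outside that comparison, ωB97M-V/def2-TZVP, which benchmarks usually find more accurate, gives this step a barrier of 11.7 kcal/mol and a reaction energy of -81.2 kcal/mol on the same geometries.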